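How high is the barrier of this step, and what exactly does that barrier count from?

Let's begin with the groups in the reactant, `CC(C)(C)[C@H:7]([CH2:4][N+](=O)[O-])[O:5][CH:1]=[O:2]`. C7 carries a tert-butyl group and the ester oxygen O5. Its neighbour C4 carries the nitro group and the hydrogen H4. O5 leads on to C1, which is double-bonded to O2. Now the whole step as drawn: `CC(C)(C)[C@H:7]([CH2:4][N+](=O)[O-])[O:5][CH:1]=[O:2]>>CC(C)(C)/[CH:7]=[CH:4]/[N+](=O)[O-].[O:5]=[CH:1][OH:2]`. Reading the two sides against each other, H4-O2 forms, while H4-C4 and C7-O5 break. C4-C7 rises to a double bond, O5-C1 rises to a double bond, and C1-O2 drops to a single bond. At the transition state the reacting atoms form a ring of six atoms.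

The step drawn here, read from left to right, is an ester pyrolysis (syn elimination of an acid from a carboxylic or carbonic ester).

What would someone predict with only these structures in hand? The forecaster reasoned that the nitro group would make H4 easier to transfer, and that it would stabilize negative charge on C4. The forecaster reasoned that the tert-butyl group would stabilize positive character on C7. Both effects were expected to bring the barrier below that of a plain ester. The forecaster judged that trading a carbon-oxygen bond and a carbon-hydrogen bond for a carbon-carbon pi bond and an oxygen-hydrogen bond should cost energy. It thought that conjugation of the new double bond with the nitro group would only partly compensate.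

Before any figure, we need a convention: unless the sentence names something else, read every energy as electronic energy at ωB97M-V/def2-TZVP on geometries from B3LYP-D3(BJ)/def2-SVP in the gas phase and every barrier as measured from the reactant at its lowest located minimum. On that footing the calculation arrives at a 42.1 kcal/mol barrier at ωB97M-V/def2-TZVP//B3LYP-D3(BJ)/def2-SVP in the gas phase, in electronic energy, above the reactant at its lowest located minimum. The blind forecast of 36.0 kcal/mol for the barrier in electronic energy above the reactant at its lowest located minimum at ωB97M-V/def2-TZVP//B3LYP-D3(BJ)/def2-SVP in the gas phase lies 6.1 kcal/mol under the calculated value.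

Now to your second question, the starting point. A second count of the same saddle point yields a 38.9 kcal/mol barrier at ωB97M-V/def2-TZVP//B3LYP-D3(BJ)/def2-SVP in the gas phase, in electronic energy, above the minimum at the reactant end of the path.

Next, keep the geometries and vary the level of theory. The barrier in electronic energy above the reactant at its lowest located minimum in the gas phase, always with the saddle point and the minima on both sides as optimised at B3LYP-D3(BJ)/def2-SVP, comes to 38.0 kcal/mol at B3LYP-D3(BJ)/def2-SVP, 38.7 kcal/mol at PBE0-D3(BJ)/def2-TZVP, 42.0 kcal/mol at ωB97X-D/def2-SVP and 42.1 kcal/mol at ωB97M-V/def2-TZVP. Take the shifts one at a time, beginning with the first hybrid functional on the larger basis. Set against B3LYP-D3(BJ)/def2-SVP, PBE0-D3(BJ)/def2-TZVP//B3LYP-D3(BJ)/def2-SVP moves the barrier, counted from the reactant at its lowest located minimum, by 0.7 kcal/mol: the two values count as about the same; both barriers are in electronic energy in the gas phase. The second comparison stays on the smaller basis. Set against B3LYP-D3(BJ)/def2-SVP, ωB97X-D/def2-SVP//B3LYP-D3(BJ)/def2-SVP raises the barrier, counted from the reactant at its lowest located minimum, by 4.0 kcal/mol; both barriers are in electronic energy in the gas phase.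

Finally, let's see where the step leads. The step has a reaction energy of 7.6 kcal/mol at B3LYP-D3(BJ)/def2-SVP in the gas phase, in electronic energy, between the minima at the two ends of the path. It also shows a reaction energy of 7.8 kcal/mol at ωB97M-V/def2-TZVP//B3LYP-D3(BJ)/def2-SVP in the gas phase, in electronic energy, between the minima at the two ends of the path. The calculation further holds a reaction energy of 15.9 kcal/mol at ωB97M-V/def2-TZVP//B3LYP-D3(BJ)/def2-SVP in the gas phase, in electronic energy, between the separate, relaxed molecules of the two sides. The blind forecast of 9.0 kcal/mol for the reaction energy in electronic energy between the separate, relaxed molecules of the two sides at ωB97M-V/def2-TZVP//B3LYP-D3(BJ)/def2-SVP in the gas phase lies 6.9 kcal/mol under the calculated value.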